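A: The reaction as drawn is `N(Cc1cc(ccc1F)F)C(=O)[C:5](=[CH2:9])CC(=O)NCc1c(ccc(c1)F)F.C[CH:6]C>>O=C([C:5](CC(NCc1c(F)ccc(c1)F)=O)[CH2:9][CH:6](C)C)NCc1c(ccc(c1)F)F`. C5 carries an amide carbonyl and a methylene arm that bears a second amide. C9 is a bare methylene end, and C6 is the radical carbon of the isopropyl radical, flanked by two methyl groups.

B: Which bonds change?

A: C9-C6 forms, and C9-C5 drops to a single bond. In the product the unpaired electron stands on C5.

A: The step is an addition of a carbon radical at the methylene carbon of an alkene that bears a carbonyl group.

B: What would one expect from the structures?

A: The forecaster reasoned that the radical at C5 would be tertiary and delocalised into the amide carbonyl. It expected polar charge transfer from the isopropyl radical to the alkene to help the transition state. The forecaster concluded that the transition state would be early, with a long forming bond.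

B: And the barrier?

A: The forecaster thought that contacts between the bound partners would add to the climb, and that stiffening soft modes would add to it again.

B: What does the transition state look like?

A: In the calculation, it shows a C9-C6 distance of 2.34 Å in the transition structure. The guess of 2.31 Å for C9-C6 ended up 0.03 Å too short.

B: And C9-C5?

A: The reactant has C9-C5 of length 1.33 Å at the path's reactant end, and the transition state has C9-C5 of length 1.35 Å at the saddle.

B: The product?

A: The optimised product has C9-C6 at 1.55 Å at the end of the path and a C9-C5 distance of 1.49 Å at the product end of the path.

B: How high is the climb?

A: The source of structures and energies is a neural network potential named OrbMol v2. Counting starts at the partners' complex, with gas-phase free energy (298 K, 1 atm, low modes after Grimme). The climb comes out as a 5.2 kcal/mol barrier. The blind guess of 8.0 kcal/mol for the barrier lay 2.8 kcal/mol too high. One arrangement and conformer of the partners was followed, and a lower one is not ruled out.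

B: Where does the step finish?

A: The calculation gives the step a -22.0 kcal/mol reaction energy, between the two end minima. The potential aims to copy ωB97M-V in def2-TZVPD.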